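Which groups stand at the reacting atoms in `N#Cc1cccc(-c2ccc[c:4]([N+:3]#[C-:9])c2)c1>>N#Cc1cccc(-c2ccc[c:4]([C:9]#[N:3])c2)c1`? C4 is a carbon of a six-membered ring, and each of its two ring neighbours bears a hydrogen. C4 carries an isocyano group, attached through N3. N3 has a formal positive charge and a triple bond to C9. C9 is the end atom of the group, with a formal negative charge and no other neighbour.

The step drawn here, read from left to right, is a rearrangement of an isocyanide to a nitrile.

What else does the reactant hold? A second six-membered ring is joined to the ring of C4 by a carbon-carbon single bond. One ring carbon, bearing a hydrogen, separates C4 from the ring carbon of that link. The second ring has a cyano group in the matching position, also one ring carbon away from its end of the link.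

Which bonds change? There are two, and both are at C4: C4-C9 forms and C4-N3 breaks. The triple bond between N3 and C9 is drawn on both sides of the reaction. No ring opens or closes, and the link between the rings, the distant cyano group and every carbon-hydrogen bond appear unchanged.

What is new in the product? C4 now bears C9, and C9 bears N3 as a terminal nitrogen. The formal charges of the isocyano group are gone, and each ring carries a cyano group.

Counted from the reactant at its lowest located minimum: electronic energies, gas phase, geometries from B3LYP-D3(BJ)/def2-SVP throughout.

-2.8 kcal/mol: by so much this step's barrier moves from B3LYP-D3(BJ)/def2-SVP, 42.2 kcal/mol, to B3LYP-D3(BJ)/def2-TZVP, 39.4 kcal/mol.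

Eight of ten of the 192 steps of its class computed alike show a move between -3.4 kcal/mol and -2.5 kcal/mol, with a median of -2.8 kcal/mol: this step lies inside that span.

In eight of ten or more of these steps the class's median, added to the barrier at B3LYP-D3(BJ)/def2-SVP, gave the barrier at B3LYP-D3(BJ)/def2-TZVP to within 0.6 kcal/mol: on a next step of the class computed alike allow for that much.

For this step the sum is 39.4 kcal/mol and the barrier at B3LYP-D3(BJ)/def2-TZVP 39.4 kcal/mol: 0.0 kcal/mol apart, within the allowance.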